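What do the two structures show as drawn? The hydrogen member is `O=[c:5]1o[cH:2][cH:4][nH:1]1>>[H]/[N:1]=[CH:4]/[CH:2]1O[C:5]1=O`, the hydroxy member `O=[c:5]1o[c:2](O)[cH:4][nH:1]1>>[H]/[N:1]=[CH:4]/[C@@:2]1(O)O[C:5]1=O`. In both reactants a five-membered ring holds N1, C4, C2, a ring oxygen and the carbonyl carbon C5. In both products C5, C2 and that oxygen make a three-membered ring, and C4 sits outside it as an imine carbon.

Which bonds must change? N1-C5 breaks and C5-C2 forms. N1-C4 rises to a double bond, and C2-C4 drops to a single bond. The four reacting atoms form a ring of four at the saddle point.

Where does the varied group sit? It stands on C2, an atom that takes up a new bond. One reactant has a hydrogen there, `O=c1[nH]cco1`, the other a hydroxy group, `O=c1[nH]cc(O)o1`. Nothing else differs.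

What would one expect from the structures alone? The forecaster reasoned that two oxygens on a flat C2 would profit little in the reactant and would repel each other through their lone pairs. It reasoned that a tetrahedral C2 with two oxygens should be stabilised by donation from one oxygen lone pair into the bond to the other oxygen. The forecaster thought that the hydroxy proton could reach the imine nitrogen or the carbonyl oxygen. The hydroxy group was also expected to help C2 push toward C5, though this premise is probably mistaken, since a π donor on C2 mainly makes the far carbon, C4, more nucleophilic. The forecaster judged that the added group would cost little room. From all this it expected the hydroxy member to have the lower barrier, by a moderate margin.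

How are the energies counted? Throughout, the level is B3LYP-D3/TZVP in the gas phase and the energies are given in electronic energy, unless something else is named; a barrier is counted from the reactant as the data set optimised it on its own. The energies are the RGD1 data set's own, at B3LYP-D3/TZVP; the set assigned each saddle point to its reaction with a trained classifier and reports no path followed from any of them at a DFT level; bond orders and charges are ours, at B3LYP-D3(BJ)/def2-SVP on the data set's geometries.

What does the change do to the barrier? The calculation gives that the barrier in electronic energy at B3LYP-D3/TZVP in the gas phase (above the reactant as the data set optimised it on its own) of the hydroxy member lies 1.9 kcal/mol above that of the hydrogen member. On the ranking of the two barriers: the blind forecast that the hydroxy member would have the lower barrier does not hold: the barrier in electronic energy at B3LYP-D3/TZVP in the gas phase (above the reactant as the data set optimised it on its own) for the hydrogen member, 80.7 kcal/mol, is lower than that for the hydroxy member, 82.6 kcal/mol. On the size of the gap: the blind forecast of 3.0 kcal/mol for the gap by which the hydroxy member would lie below the other, both barriers taken in electronic energy at B3LYP-D3/TZVP in the gas phase (above the reactant as the data set optimised it on its own), came out 4.9 kcal/mol too large.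

How do the two saddle points look? For what comes next, the bond orders are of Wiberg's kind, in the IAO basis and the charges are IAO charges, at B3LYP-D3(BJ)/def2-SVP on the data set's geometries. The group stands on C2. The bond to ask about is C5-C2, set against N1-C5. In the calculation N1-C5 is further along than C5-C2 at the transition state of the hydrogen member, and at the transition state of the hydroxy member, C5-C2 is less advanced than N1-C5. By the calculation, the transition state is central in both members, and the two members are about the same in the C5-C2 distance, the N1-C5 distance and the charge on N1, all at the transition state.

Where do the charges differ? On the carbon that bears the group, the calculation finds that the charge on C2 at the transition state of the hydrogen member, -0.17 e, is more negative than that at the transition state of the hydroxy member, 0.18 e. On its new partner, the charge on C5 at the transition state of the hydrogen member, 0.62 e, is more positive than that at the transition state of the hydroxy member, 0.59 e.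

What of the product side? By the calculation, the reaction energy in electronic energy at B3LYP-D3/TZVP in the gas phase (between the molecules of the two sides, each as the data set optimised it on its own) for the hydrogen member, 40.5 kcal/mol, is higher than that for the hydroxy member, 36.6 kcal/mol.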